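Start with the ring of atoms in which the bonds change, and trace it with me through the labelled reactant `[H]/N=C(NC[CH2:4][OH:1])/[N:6]=[N:8]/[H]`. O1 carries H1 and is bonded to C4; C4 carries H4; at the other side of the molecule N6 is doubly bonded to N8. At the saddle point the reacting atoms form a ring of six atoms: O1, C4, H4, N6, N8 and H1.

What has to happen around that ring? Two hydrogens change owners. C4-H4 breaks and N6-H4 forms. O1-H1 breaks and N8-H1 forms. The heavy atoms answer in kind: C4-O1 rises to a double bond, and N6-N8 drops to a single bond. You can read the outcome in the product `[H]/N=C(\NC[CH:4]=[O:1])[NH:6][NH2:8]`, where the alcohol end has become an aldehyde and the two nitrogens each hold a new hydrogen. Four bonds to hydrogen are rewritten in the same step, within a single molecule.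

Now the question you meet in every paper. How high is the climb to that saddle point, and how much does the number move when the level changes? You need a convention in hand for that: unless something else is named, an energy here is an electronic energy at B3LYP-D3(BJ)/def2-SVP in the gas phase, and a barrier is counted from the minimum at the reactant end of the path. The saddle point and the minima on both sides were optimised at B3LYP-D3(BJ)/def2-SVP, and each further level is a single point on those geometries.

Take the geometry's own level as the reference. For the step itself the calculation gives a barrier of 30.7 kcal/mol in electronic energy above the minimum at the reactant end of the path at B3LYP-D3(BJ)/def2-SVP in the gas phase. And where does the path end? The calculation gives a reaction energy in electronic energy between the minima at the two ends of the path at B3LYP-D3(BJ)/def2-SVP in the gas phase that comes to -8.9 kcal/mol.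

Next, the level whose name stands closest to that one. Here the calculation gives a barrier of 31.0 kcal/mol in electronic energy above the minimum at the reactant end of the path at B3LYP/def2-SVP//B3LYP-D3(BJ)/def2-SVP in the gas phase. How does that sit beside the reference? As the calculation has it, set against B3LYP-D3(BJ)/def2-SVP, B3LYP/def2-SVP//B3LYP-D3(BJ)/def2-SVP moves the barrier, counted from the minimum at the reactant end of the path, by 0.4 kcal/mol, which counts as about the same, both in electronic energy in the gas phase. For the two ends of the path it gives a reaction energy in electronic energy between the minima at the two ends of the path at B3LYP/def2-SVP//B3LYP-D3(BJ)/def2-SVP in the gas phase that comes to -9.8 kcal/mol.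

Then the third level, different in name on both counts. For the two ends of the path the calculation gives a reaction energy in electronic energy between the minima at the two ends of the path at M06-2X/def2-TZVP//B3LYP-D3(BJ)/def2-SVP in the gas phase that comes to -10.1 kcal/mol. For the climb it gives a barrier of 38.7 kcal/mol in electronic energy above the minimum at the reactant end of the path at M06-2X/def2-TZVP//B3LYP-D3(BJ)/def2-SVP in the gas phase. What is the shift this time? By the calculation, set against B3LYP-D3(BJ)/def2-SVP, M06-2X/def2-TZVP//B3LYP-D3(BJ)/def2-SVP raises the barrier, counted from the minimum at the reactant end of the path, by 8.1 kcal/mol, both in electronic energy in the gas phase.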